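In `CO[C:1]1=[CH:11][CH2:13][CH2:5][CH:4]=[C:12]1C.N#C/[CH:2]=[CH:6]/C#N>>CO[c:1]1[cH:11][cH:13][cH:5][cH:4][c:12]1C.N#C[CH2:2][CH2:6]C#N`, the bonds to be made are H13-C2 and H5-C6, and the bonds to be broken are H13-C13 and C5-H5. The step drawn here, read from left to right, is a transfer of two hydrogens from a dihydroarene to an alkene, drawn as one step. The ring of the first molecule has six carbons, in the sequence C1, C11, C13, C5, C4, C12 and back to C1. It holds two double bonds, C1-C11 and C4-C12, and these are linked by the single bond between C1 and C12. C1 bears a methoxy group, C12 bears a methyl group, and C11 and C4 bear one hydrogen each. C13 and C5 are neighbouring methylene carbons with two hydrogens each, and H13 is one of the pair on C13, H5 one of the pair on C5. In the second molecule, C2 and C6 are joined by a double bond, and each bears one hydrogen and one cyano group, the two cyano groups trans across C2-C6. In the products, the six ring carbons form a benzene ring, in which C13 and C5 bear one hydrogen each. C13-C5, C13-C11 and C5-C4 gain double-bond character, and the drawn double bonds C1-C11 and C4-C12 become bonds of that benzene ring. C2-C6 drops to a single bond, and C2 and C6 now bear two hydrogens each. B3LYP-D3(BJ)/def2-SVP, gas phase, for energies, geometries and harmonic frequencies alike; in this class two molecules meet at the saddle point, and both barriers count from the separated molecules. Zero-point energy is what a molecule's vibrations keep at absolute zero; a barrier takes in its change from starting point to saddle point. The electronic barrier of this step, 16.1 kcal/mol, becomes 13.0 kcal/mol with zero-point energy: the correction amounts to -3.1 kcal/mol. In the 50 steps counted for this class the median correction is -3.1 kcal/mol, four in five from -3.6 kcal/mol to -2.4 kcal/mol; this step's correction lies inside that range. The rule to carry over: electronic barrier less 3.1 kcal/mol gives the barrier with zero-point energy, within 0.7 kcal/mol for at least four in five counted steps. Applied here the rule yields 13.0 kcal/mol, the calculation 13.0 kcal/mol; that leaves 0.0 kcal/mol, which is inside the margin. On the same geometries the more reliable ωB97M-V/def2-TZVP gives this step an electronic barrier of 27.7 kcal/mol.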